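Question: how does the computed barrier of the ring closure `C/[N+:3]([CH2-:2])=[CH:7]\C#N.C1CC1[C:8]#[CH:9]>>C[N:3]1[CH2:2][C:8](C2CC2)=[CH:9][C@@H:7]1C#N` depend on the level at which the energy of the same structures is evaluated?

Two bonds have to be made, and the drawn structures show no bond that is cut. C7-C9 forms between the carbon that carries the cyano group and the unsubstituted end of the alkyne. C2-C8 forms between the methylene end of `[CH2-:2]/[N+:3](C)=[CH:7]/C#N` and the alkyne carbon that carries the cyclopropyl group. C9-C8, a triple bond in `[CH:9]#[C:8]C1CC1`, drops to a double bond, and the N3-C7 double bond drops to a single bond. In the ylide as drawn, N3 bears the positive formal charge and C2 the negative one. In `C[N:3]1[CH2:2][C:8](C2CC2)=[CH:9][C@@H:7]1C#N` both formal charges are gone, and N3 is an amine nitrogen inside a five-membered ring made of N3, C2, C8, C9 and C7. The methyl group on N3, the cyano group on C7 and the cyclopropyl ring on C8 are carried through untouched.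

The saddle point and the minima on both sides were optimised at B3LYP-D3(BJ)/def2-SVP in the gas phase, and each of the other levels is a single point on those structures. What is open is this. How high is the barrier at the level of the optimisation? What does each of the other levels give for it? Which way, and by how much, does each of them differ from the starting value?

A convention comes before any energy: energies are given in electronic energy at B3LYP-D3(BJ)/def2-SVP in the gas phase, unless something else is named, and a barrier is counted from the separated molecules.

For the barriers, keeping the structures of the saddle point and of the minima on both sides as B3LYP-D3(BJ)/def2-SVP gave them, the barrier in electronic energy above the separated molecules in the gas phase is 1.4 kcal/mol at B3LYP-D3(BJ)/def2-SVP, 7.6 kcal/mol at B3LYP/6-31G(d), 3.9 kcal/mol at B3LYP-D3(BJ)/def2-TZVP, 4.3 kcal/mol at M06-2X/def2-TZVP and 5.3 kcal/mol at ωB97X-D/def2-TZVP.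

The reaction energies come next, in the same order of levels. The level of the optimisation yields a reaction energy in electronic energy between the separate, relaxed molecules of the two sides at B3LYP-D3(BJ)/def2-SVP in the gas phase that comes to -72.8 kcal/mol. The single points begin with a reaction energy in electronic energy between the separate, relaxed molecules of the two sides at B3LYP/6-31G(d)//B3LYP-D3(BJ)/def2-SVP in the gas phase that comes to -68.4 kcal/mol. Next stands a reaction energy in electronic energy between the separate, relaxed molecules of the two sides at B3LYP-D3(BJ)/def2-TZVP//B3LYP-D3(BJ)/def2-SVP in the gas phase that comes to -66.1 kcal/mol. The calculation then finds a reaction energy in electronic energy between the separate, relaxed molecules of the two sides at M06-2X/def2-TZVP//B3LYP-D3(BJ)/def2-SVP in the gas phase that comes to -71.7 kcal/mol. The closing entry is a reaction energy in electronic energy between the separate, relaxed molecules of the two sides at ωB97X-D/def2-TZVP//B3LYP-D3(BJ)/def2-SVP in the gas phase that comes to -76.0 kcal/mol.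

Now the shifts of the barrier against the level of the optimisation, one level at a time. Going from B3LYP-D3(BJ)/def2-SVP to B3LYP/6-31G(d)//B3LYP-D3(BJ)/def2-SVP, in electronic energy in the gas phase, raises the barrier, counted from the separated molecules, by 6.2 kcal/mol. Going from B3LYP-D3(BJ)/def2-SVP to B3LYP-D3(BJ)/def2-TZVP//B3LYP-D3(BJ)/def2-SVP, in electronic energy in the gas phase, raises the barrier, counted from the separated molecules, by 2.5 kcal/mol. Going from B3LYP-D3(BJ)/def2-SVP to M06-2X/def2-TZVP//B3LYP-D3(BJ)/def2-SVP, in electronic energy in the gas phase, raises the barrier, counted from the separated molecules, by 3.0 kcal/mol. Going from B3LYP-D3(BJ)/def2-SVP to ωB97X-D/def2-TZVP//B3LYP-D3(BJ)/def2-SVP, in electronic energy in the gas phase, raises the barrier, counted from the separated molecules, by 3.9 kcal/mol.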